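`COC(=O)[C@@]1(NC(C)=O)C[C@@:1]2(C)[N:2]=[N:5][C@@H:4]1[N:9]=[N:6]2`

C1 bears a methyl group and is joined to a methylene carbon, while C4 bears a single hydrogen and is joined to the ring carbon that carries the methyl ester group and the acetamide group. Each of these bridgehead carbons also holds two azo nitrogens: N2 and N6 on C1, N5 and N9 on C4. N2 is double-bonded to N5 and N6 to N9, so two azo units link the same pair of carbons. The third bridge runs through the methylene carbon and the substituted carbon. The step as drawn runs `COC(=O)[C@@]1(NC(C)=O)C[C@@:1]2(C)[N:2]=[N:5][C@@H:4]1[N:9]=[N:6]2>>COC(=O)[C@@]1(NC(C)=O)C[C:1](C)=[N:2][N:5]=[CH:4]1.[N:9]#[N:6]`. As drawn, from left to right, this step is a retro-Diels-Alder loss of dinitrogen from the bridged adduct of an azine and an alkene or allene. C1-N6 and N9-C4 break, and N6 and N9 leave as dinitrogen. C1-N2 and C4-N5 gain double-bond character, N6-N9 becomes a triple bond, and N5-N2 drops to a single bond. The ring left in the organic product has six members.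

From the structures one would expect a large driving force, and the forecaster reasoned that the transition state should be early. The forecaster reasoned that the remaining nitrogen-nitrogen double bond would stabilise the developing pi system at C1 and C4 and that the loss of dinitrogen would be easy. The forecaster judged that C1 would become the better stabilised, more substituted carbon. C4 was expected to be less willing to develop positive or radical character next to the carbon with the ester and acetamide groups. The forecaster concluded that C1-N6 would stretch ahead of N9-C4 in one continuous stage through a single transition state.

The calculation follows the path from the reactant end. Unless something else is named, an energy here is an electronic energy at B3LYP-D3(BJ)/def2-SVP in the gas phase and a barrier is counted from the minimum at the reactant end of the path. Charges are IAO charges and bond orders are Wiberg bond orders in the IAO basis. The bonds to watch are C1-N6 and N9-C4: once 24% of the stretch of the path in which the bonds change lies behind, the electronic energy at B3LYP-D3(BJ)/def2-SVP in the gas phase has come to 8.6 kcal/mol above the minimum at the reactant end of the path; C1-N6 measures 1.76 Å (bond order 0.62), N9-C4 measures 1.76 Å (0.64). Where does the transition state lie? The transition state comes at 29% of the stretch of the path in which the bonds change. The blind forecast that the transition state would be early does not hold: early or late is judged here by the bond orders: on average the two breaking bonds have come 41% of their way at the transition state (early under 40%, late over 60%), which makes it central; the place on the way, in per cent of the stretch, is a second measure. For the climb to the transition state, the calculation gives a barrier that comes to 11.7 kcal/mol in electronic energy above the minimum at the reactant end of the path at ωB97M-V/def2-TZVP//B3LYP-D3(BJ)/def2-SVP in the gas phase. The path itself carries a barrier that comes to 8.9 kcal/mol in electronic energy above the minimum at the reactant end of the path at B3LYP-D3(BJ)/def2-SVP in the gas phase. The blind forecast of 14.0 kcal/mol for the barrier in electronic energy above the minimum at the reactant end of the path at B3LYP-D3(BJ)/def2-SVP in the gas phase lies 5.1 kcal/mol over the calculated value. Do C1-N6 and N9-C4 change in turn or together? The blind forecast that C1-N6 would change before N9-C4 along the path does not hold: along the path C1-N6 and N9-C4 change together. Beyond the saddle point, C1-N6 and N9-C4 are again the bonds to read: once 51% of the stretch of the path in which the bonds change lies behind, the electronic energy at B3LYP-D3(BJ)/def2-SVP in the gas phase has come to 1.3 kcal/mol above the minimum at the reactant end of the path; C1-N6 measures 2.03 Å (bond order 0.26), N9-C4 measures 2.03 Å (0.28). The path goes on beyond the point at 51% of that stretch: the energy there is still 37.6 kcal/mol above the minimum at the product end of the path. The step has a reaction energy of -36.3 kcal/mol in electronic energy between the minima at the two ends of the path at B3LYP-D3(BJ)/def2-SVP in the gas phase. How many stages does the path have? The blind forecast that the path would run in one stage holds: the path runs in one stage.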